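Let us put the reactant on the board, `C1OCC12CO2`, and read it as drawn. A four-membered ring with one oxygen and a three-membered ring with one oxygen share a single carbon that bears no hydrogen. In the labelling of channel 1, `C1OC[C:8]12[O:7][CH2:3]2`, that shared carbon is C8, the oxygen of the three-membered ring is O7, and the methylene carbon of that ring is C3, which carries H3. Channel 2 labels the same molecule differently, `C1OC12C[O:5][CH2:4]2`: here C4 is a methylene carbon bonded to the ring oxygen O5 and to the shared carbon, and it carries both H4a and H4b.

Now the fork. Channel 1 is `C1OC[C:8]12[O:7][CH2:3]2>>C1OC[CH:8]1[O+:7]=[CH-:3]`. C8-H3 forms, C3-H3 breaks and C3-C8 breaks, and the product `[CH-]=[O+]C1COC1` is one molecule in which only the four-membered ring is left. Channel 2 is `C1OC12C[O:5][CH2:4]2>>C1O[C@@]12C[O+:5]=[C-:4]2.[H][H]`. H4a-H4b forms, C4-H4a breaks and C4-H4b breaks, and both rings are drawn intact in `[C-]1=[O+]C[C@]12CO2`, with dihydrogen beside it. Both products are drawn with a carbon of negative formal charge next to an oxygen of positive formal charge.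

What would we say before looking at any number? The forecaster reasoned that both channels uncover a divalent carbon beside an oxygen, so that the question would be which way of uncovering it asks for less energy. For channel 1 it reasoned that opening the small ring in the same motion as the hydrogen shift should bring down both the saddle point and the product. The oxygen was expected to support the emptied carbon without hindrance from a ring. For channel 2 the forecaster argued that nothing would be relieved, and that a divalent carbon kept inside a small ring should be badly placed. The forecaster thought that the loss of two hydrogens from one saturated carbon would need a tight and energetic saddle point. The forecaster expected that channel 1 would have the clearly lower barrier.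

For the bookkeeping, energies are given in electronic energy at ωB97X-D3/def2-TZVP in the gas phase, unless something else is named, and a barrier is counted from the reactant as the data set optimised it. The energies at ωB97X-D3/def2-TZVP are those of the data set of Grambow, Pattanaik and Green; the set checked for each saddle point that the motion of the imaginary mode fits the bonds that change and reports no path followed down from any of them; bond orders, charges and any energy named at B3LYP-D3(BJ)/def2-SVP are ours, on the data set's geometries. On which barrier lies below the other, the blind forecast that channel 1 would have the lower barrier holds: the barrier in electronic energy at ωB97X-D3/def2-TZVP in the gas phase (above the reactant as the data set optimised it) on channel 1, 82.4 kcal/mol, is lower than that on channel 2, 93.7 kcal/mol. The blind forecast of 25.0 kcal/mol for the gap by which channel 1 would lie below the other, both barriers taken in electronic energy at ωB97X-D3/def2-TZVP in the gas phase (above the reactant as the data set optimised it), came out 13.7 kcal/mol too large.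

Let us look at each saddle point in turn. In both, three of the four named atoms form a ring, and a bond that changes lies outside it. For channel 1 the optimised structure shows lengths of 1.16 Å for C8-H3 and 1.61 Å for C3-H3 and 1.87 Å for C3-C8 at the transition state of channel 1. Before we ask how far the bonds have changed, a word on the measure: bond orders are Wiberg bond orders in the IAO basis and charges are IAO charges, at B3LYP-D3(BJ)/def2-SVP on the data set's geometries. On the two bonds to the hydrogen, C3-H3 and C8-H3 are about equally far along at the transition state of channel 1. As to where this saddle point sits, the transition state of channel 1 is late.

For channel 2 we find lengths of 0.90 Å for H4a-H4b and 1.29 Å for C4-H4a and 1.75 Å for C4-H4b at the transition state of channel 2. The two bonds from C4 to hydrogen differ there: C4-H4a at the transition state of channel 2, 1.29 Å, is shorter than C4-H4b, 1.75 Å. On one of them and the new bond, at the transition state of channel 2, C4-H4a and H4a-H4b are about equally far along. Its place between the two sides is another: the transition state of channel 2 is central.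

What about the two product sides? In the calculation, the reaction energy in electronic energy at ωB97X-D3/def2-TZVP in the gas phase (between the two sides as the data set optimised them) on channel 1, 45.1 kcal/mol, is lower than that on channel 2, 77.3 kcal/mol.

That leaves what may be said of the outcome. No winner is named among these channels: the data set holds further channels from this reactant that are not told here. Between the two told at this board, the barrier in electronic energy at ωB97X-D3/def2-TZVP in the gas phase (above the reactant as the data set optimised it) of channel 2 lies 11.3 kcal/mol above that of channel 1.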